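Study note, reading the groups at the reacting atoms straight off the drawing, whole reaction as drawn: `C[N-:6][N+:2]#[C:9]C(F)(F)F.N#CC[CH:1]=[CH2:8]>>C[N:6]1[N:2]=[C:9](C(F)(F)F)[C@H:1](CC#N)[CH2:8]1`. The step drawn here, read from left to right, is a 1,3-dipolar cycloaddition of a nitrile imine to an alkene.

The nitrile imine is `C[N-:6][N+:2]#[C:9]C(F)(F)F`. A methyl group sits on N6, which carries the formal negative charge. Next to it stands N2, with the formal positive charge and no substituent, and a triple bond links N2 to C9. C9 carries the trifluoromethyl group. So the chain of reacting atoms here runs N6, N2, C9, with a substituent on each end and none in the middle.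

The alkene is `N#CC[CH:1]=[CH2:8]`, with its double bond at the end of the chain. C8 is a bare methylene end with two hydrogens. C1 has one hydrogen and a cyanomethyl group: a methylene link that carries the cyano group, one carbon away from C1. None of the atoms of that group carries a label.

Two bonds form, one at each end of the chain: C9-C1 joins the carbon with the trifluoromethyl group to the substituted alkene carbon, and N6-C8 joins the methylated nitrogen to the methylene end. The other pairing of ends, C9 with C8 and N6 with C1, is not what is drawn here. C9-N2 drops to a double bond and C1-C8 drops to a single bond. No bond inside the trifluoromethyl or cyanomethyl group changes. At the saddle point the reacting atoms form a ring of five atoms.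

New in `C[N:6]1[N:2]=[C:9](C(F)(F)F)[C@H:1](CC#N)[CH2:8]1` is a five-membered ring of N6, N2, C9, C1 and C8, free of formal charges, with C1 a stereocentre bearing its hydrogen and the cyanomethyl group.

On geometries from B3LYP-D3(BJ)/def2-SVP throughout: electronic energies in the gas phase, with barriers from the separated molecules. At M06-2X/def2-TZVP this step's barrier is 9.7 kcal/mol, at ωB97M-V/def2-TZVP 8.0 kcal/mol: a move by -1.7 kcal/mol. Of its class 173 steps are computed alike: for them that move has a median of -1.2 kcal/mol, and eight of ten lie between -1.7 kcal/mol and -0.7 kcal/mol: this step lies at the lower edge of that span. Add the class's median to a barrier at M06-2X/def2-TZVP: in eight of ten or more of these steps the sum lay within 0.5 kcal/mol of the barrier at ωB97M-V/def2-TZVP; on a next step of the class allow for as much. This step's own sum, 8.5 kcal/mol, misses its barrier at ωB97M-V/def2-TZVP by 0.5 kcal/mol: within the allowance.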